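The bonds to be made and broken are read from the reaction as drawn, `CC(C)(c1ccco1)[C:4]#[CH:7].C[BH:5]C>>CC(C)(c1ccco1)/[CH:4]=[CH:7]/[B:5](C)C`. As drawn, from left to right, this step is a hydroboration of an alkyne by a free monomeric borane, boron and hydrogen adding to one side over four centres. Two bonds form: C7-B5 joins boron to the terminal alkyne carbon, and C4-H5 places the hydrogen from boron on the internal alkyne carbon. One bond breaks, B5-H5, the boron-hydrogen bond of the borane. C7-C4 is drawn triple on the left side and double on the right. The left side holds two molecules. One is an alkyne, with a hydrogen on C7 and a quaternary carbon on C4. That quaternary carbon bears two methyl groups and a furan ring, attached through a ring carbon next to the oxygen. The furan is a five-membered ring with one oxygen atom. The other molecule is dimethylborane, in which B5 carries two methyl groups and H5. The right side holds one molecule, an alkenylborane in which B5 carries three carbon atoms: two of methyl groups and C7. C7 bears boron and a hydrogen, while C4 bears the former H5 and the quaternary carbon. Across C7-C4, B5 and H5 are drawn on the same side, and boron and the quaternary carbon stand trans to each other. Both reaction energies are differences between the separate, relaxed molecules of the two sides, product side less reactant side; the class is one in which two molecules become one; energies, geometries and harmonic frequencies alike come from B3LYP-D3(BJ)/def2-SVP, gas phase. This step's reaction energy is -54.9 kcal/mol in electronic energy and -50.4 kcal/mol with zero-point energy: a correction of +4.5 kcal/mol. Every vibration keeps some energy even at absolute zero, its zero-point energy; where two molecules join, part of their translation and rotation turns into new vibrations, which add to the product side's zero-point energy. Over all 22,029 computed steps in which two molecules become one, whatever their class, none larger than 28 non-hydrogen atoms, the corrections have their median at +4.5 kcal/mol; +3.4 kcal/mol to +5.6 kcal/mol holds four in five; without a class to go by, the estimate is the electronic reaction energy plus 4.5 kcal/mol, give or take 1.1 kcal/mol. That count is mostly of cycloadditions, though, and a whole class of any kind can lie outside its margin. For the 104 steps counted in this class alone the correction has a median of +4.4 kcal/mol and spans +3.8 kcal/mol to +4.6 kcal/mol in four cases of five; this step's own correction lies inside that range. To estimate the reaction energy with zero-point energy of a further step of this class, add 4.4 kcal/mol to its electronic reaction energy and allow 0.6 kcal/mol (how far that range reaches from its median); such a margin covers the correction alone and says nothing of how accurate either reaction energy is. For this step the coarser estimate, -50.4 kcal/mol, meets the computed value to the tenth. With the class known, -54.9 kcal/mol plus 4.4 kcal/mol comes to -50.5 kcal/mol, which leaves 0.1 kcal/mol to the computed -50.4 kcal/mol, inside the class's margin of 0.6 kcal/mol; the nearer estimate is the coarser one.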